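The forecaster had the drawn structures and the list of bonds that change, along with the level and the medium. It had no number from the calculation: no energy, no length and no bond order.

The reaction as drawn is `[CH2:4]=[O+:1][O-:6].CO[C:2]1=[CH:9]CCC1=O>>CO[C@:2]12C(=O)CC[C@H:9]1[O:6][O:1][CH2:4]2`. As drawn, from left to right, this step is a 1,3-dipolar cycloaddition of a carbonyl oxide to an alkene. Of the two molecules, partner A is `[CH2:4]=[O+:1][O-:6]`, which bears O1, C4 and O6, and partner B is `CO[C:2]1=[CH:9]CCC1=O`, which bears C2 and C9.

Partner A is a chain of three atoms with O1 in the middle, C4 at one end and O6 at the other. It is drawn with a plus charge on O1 and a minus charge on O6. Partner B is a five-membered ring. C2 and C9 are joined by its double bond. C2 carries the methoxy group and sits next to the ketone carbon, while C9 carries one hydrogen. Two new bonds form, C4-C2 and O6-C9. C4-O1 drops to a single bond and C2-C9 drops to a single bond. The product holds a new five-membered ring that shares an edge with the old one.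

The forecaster reasoned that two sigma bonds would form at the cost of pi bonds alone, so the step should be strongly exothermic. The forecaster argued that the methoxy group would push electron density into the double bond and that the ketone would pull it away, which should keep the barrier low. It expected that barrier to stand above the separated molecules. The forecaster thought that C2 would be the harder end to reach, because it carries the methoxy group and sits beside the carbonyl carbon. It thought that C9 would be the accessible and nucleophilic carbon, because it carries only a hydrogen. The forecaster expected O6-C9 to be the shorter contact at the transition state and C4-C2 to be noticeably longer. The forecaster concluded that so exothermic a step with so low a barrier should reach its transition state early, with both new bonds still far from their final lengths.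

Now for the calculation, starting with the energies. Unless something else is named, an energy here is an electronic energy at ωB97M-V/def2-TZVP on geometries from B3LYP-D3(BJ)/def2-SVP in the gas phase, and a barrier is counted from the separated molecules. Overall, the step has a -63.2 kcal/mol reaction energy in electronic energy between the separate, relaxed molecules of the two sides at ωB97M-V/def2-TZVP//B3LYP-D3(BJ)/def2-SVP in the gas phase. The saddle point on the way there has a barrier in electronic energy above the complex of the two partners at ωB97M-V/def2-TZVP//B3LYP-D3(BJ)/def2-SVP in the gas phase that comes to 5.4 kcal/mol. The same saddle point also has a barrier in electronic energy above the separated molecules at ωB97M-V/def2-TZVP//B3LYP-D3(BJ)/def2-SVP in the gas phase that comes to -3.2 kcal/mol. The blind forecast of 5.0 kcal/mol for the barrier in electronic energy above the separated molecules at ωB97M-V/def2-TZVP//B3LYP-D3(BJ)/def2-SVP in the gas phase came out 8.2 kcal/mol too high. Counted from the separated molecules this barrier is negative: the two first bind to a complex 8.6 kcal/mol below them, and the saddle point still lies below where they started.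

What does it cost to bend each partner into its shape at the saddle point? The electronic distortion energy of partner A at B3LYP-D3(BJ)/def2-SVP in the gas phase, 6.7 kcal/mol, is larger than that of partner B, 3.7 kcal/mol. Next comes an electronic interaction energy of -17.1 kcal/mol between the two distorted partners at the transition state at B3LYP-D3(BJ)/def2-SVP in the gas phase. Turning to the orbitals, the gap from the HOMO of partner B to the LUMO of partner A at B3LYP-D3(BJ)/def2-SVP, 4.0 eV, is smaller than the gap from the HOMO of partner A to the LUMO of partner B at B3LYP-D3(BJ)/def2-SVP, 5.6 eV.

How far apart are the reacting atoms at the saddle point? The optimised structure has C4-C2 measuring 2.33 Å at the transition state, and the path ends with C4-C2 measuring 1.55 Å at the product end of the path. The blind forecast of 2.40 Å for C4-C2 at the transition state came out 0.07 Å too long, which counts as a hit. On the oxygen side the structure has O6-C9 measuring 2.25 Å, and the path ends with O6-C9 measuring 1.43 Å at the product end of the path. The blind forecast of 2.05 Å for O6-C9 at the transition state came out 0.20 Å too short.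

Lengths are one measure of a bond, and electrons give another. Charges are IAO charges and bond orders are Wiberg bond orders in the IAO basis, at B3LYP-D3(BJ)/def2-SVP. The new contacts show C4-C2 with a bond order of 0.24 at the transition state and O6-C9 with a bond order of 0.26. The old double bonds show C4-O1 with a bond order of 1.38 and C2-C9 with a bond order of 1.44. Between the partners, partner B has given up 0.08 e of charge at the transition state, and partner A has taken up 0.08 e of charge at the transition state.

Where on the path does this structure stand? The path has a single stage, and along the path O6-C9 and C4-C2 change together. The calculation assigns the step a synchronicity of 0.96 at the transition state. C4-C2 stands at 23% of its change in bond order at the transition state, and O6-C9 stands at 25% of its change in bond order. The blind forecast that the transition state would be early holds: this is an early transition state.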